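`C[C:2]1=[C:9](c2ccc(F)cc2)[CH2:6][S:1](=O)(=O)[CH2:4]1`

In the five-membered ring of the reactant, a methyl group sits on C2 and a para-fluorophenyl group on C9, the two alkene carbons, while C4 and C6 are methylene groups flanking the sulfur atom S1, which carries two oxygen atoms: `C[C:2]1=[C:9](c2ccc(F)cc2)[CH2:6][S:1](=O)(=O)[CH2:4]1>>C[C:2]([C:9](c1ccc(F)cc1)=[CH2:6])=[CH2:4].O=[S:1]=O`. The step drawn here, read from left to right, is a cheletropic loss of sulfur dioxide from a 3-sulfolene to a diene.

Read round the ring, the atoms run S1, C4, C2, C9, C6 and back to S1, and the one carbon-carbon double bond of the ring is C9-C2. C4 is joined to S1 and to C2; C6 is joined to S1 and to C9. Each methylene carbon therefore stands between the sulfur and one end of the double bond. C4 and C6 each carry two hydrogen atoms on both sides of the drawing, and C2 and C9 carry none. The methyl group and the aryl ring stand outside the ring, and the bonds that join them to it are drawn the same on both sides.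

Two bonds break, C6-S1 and C4-S1, and both run from the sulfur to a methylene carbon. S1 and its two oxygen atoms make up the second product, sulfur dioxide, in which the sulfur now bears oxygen alone. C6-C9 rises to a double bond, C2-C4 rises to a double bond, and C9-C2 drops to a single bond. The organic product is an open chain, with C4 and C6 now terminal methylene groups, the methyl group on C2 and the aryl ring on C9.

In this class one molecule passes through the saddle point; level, geometries and harmonic frequencies: B3LYP-D3(BJ)/def2-SVP, gas phase; both barriers count from the reactant at its lowest located minimum. Vibrations keep half a quantum each even at absolute zero: the zero-point energy; its change on the way to the saddle point goes into the barrier. This reaction's barrier: 20.5 kcal/mol in electronic energy, 18.5 kcal/mol with zero-point energy; the correction is -2.0 kcal/mol. Four in five of 488 counted reactions of the class show a correction from -2.2 kcal/mol to -1.7 kcal/mol, median -2.0 kcal/mol. What to try on a further reaction of the class: take off 2.0 kcal/mol, allow a margin of 0.3 kcal/mol; at least four cases in five stayed inside that. 20.5 kcal/mol less 2.0 kcal/mol leaves 18.5 kcal/mol; computed: 18.5 kcal/mol; the gap, 0.0 kcal/mol, lies inside the margin.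

How often such an estimate holds was counted on some computed cases of the class; for further cases it may hold less often.

This step's electronic barrier is better taken from ωB97M-V/def2-TZVP, which on the same geometries gives 35.2 kcal/mol.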